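`CC(C)[C:4]#[N+:7][O-:3].C/[CH:6]=[CH:1]/C=O>>CC(C)[C:4]1=[N:7][O:3][C@@H:1](C=O)[C@@H:6]1C` is the formyl member, and `CC(C)[C:4]#[N+:7][O-:3].C/[CH:6]=[CH:1]/C(F)(F)F>>CC(C)[C:4]1=[N:7][O:3][C@@H:1](C(F)(F)F)[C@@H:6]1C` is the trifluoromethyl member. One class holds both reactions shown: taken from left to right as drawn, either one is a 1,3-dipolar cycloaddition of a nitrile oxide to an alkene.

The single change between the two structures is the group on C1: a formyl group in the formyl member, a trifluoromethyl group in the trifluoromethyl member. On the left-hand side of each reaction stand two separate molecules. One is the nitrile oxide, in which C4 is triple-bonded to N7; N7 carries a positive formal charge and is bonded to O3, which carries a negative formal charge. The other is the alkene, with C6 and C1 joined by a double bond, a methyl group on C6 and the changed group on C1. On the right-hand side stands one molecule with a ring of five atoms: C4, N7, O3, C1 and C6. Two bonds are new there, C4-C6 and O3-C1. C6-C1 drops to a single bond, C4-N7 is double instead of triple, and the formal charges on N7 and O3 are gone. No pair of atoms bonded on the left-hand side is unbonded on the right-hand side. The changed group stands directly on C1, an atom whose bonds change: on the left-hand side C1 is a carbon of the alkene's double bond, and on the right-hand side it is a ring carbon bonded to O3 and C6.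

Lower means more negative or less positive, and a lower member is named only where the two differ by more than 1.0 kcal/mol; either member's reaction energy is a difference between the separate, relaxed molecules of the two sides: right-hand side less left-hand side; only the level changes; the reaction energies stay electronic and in the gas phase; the same structures, those optimised at B3LYP-D3(BJ)/def2-SVP, are used at both levels. Taken at B3LYP-D3(BJ)/def2-SVP, the reaction energy is -37.1 kcal/mol in the formyl member's case and -42.1 kcal/mol in the trifluoromethyl member's: a difference of 5.0 kcal/mol, and the trifluoromethyl member lies lower. At ωB97M-V/def2-TZVP the reaction energy of the formyl member is -44.2 kcal/mol and that of the trifluoromethyl member -48.2 kcal/mol; the difference comes to 4.0 kcal/mol, and the lower value belongs to the trifluoromethyl member. Run the trifluoromethyl member's reaction forwards and the formyl member's backwards, on paper: the energy of that exchange is the trifluoromethyl member's reaction energy less the formyl member's. Between B3LYP-D3(BJ)/def2-SVP and ωB97M-V/def2-TZVP the shifts in reaction energy are -7.1 kcal/mol for the formyl member, -6.1 kcal/mol for the trifluoromethyl member: the difference goes from -5.0 kcal/mol to -4.0 kcal/mol, a change of 1.0 kcal/mol. In this class, where 865 pairs of 961 reactions are counted, signs aside, the median is 7.1 kcal/mol for a reaction energy's shift and 0.5 kcal/mol for a difference's change, and 1.1 kcal/mol bounds the change in eight pairs out of ten; of 624 pairs with a lower member at B3LYP-D3(BJ)/def2-SVP, that member is still the lower at ωB97M-V/def2-TZVP in 542, the other one in none, and the call is too close in 82; this pair was itself counted. For a pair of the class that was not counted, the difference at ωB97M-V/def2-TZVP can be put equal to the one at B3LYP-D3(BJ)/def2-SVP, a rule that is off by 1.1 kcal/mol or less eight times out of ten; in 542 of the 624 ranked pairs the lower member stays the same; one reaction energy alone shifts by 7.1 kcal/mol in the median, at least double the 0.5 kcal/mol of a difference; whether either level is right in itself, these counts do not say. This pair: a change of 1.0 kcal/mol in the difference, within the 1.1 kcal/mol that covers eight pairs in ten; the ranking is the same both times: the trifluoromethyl member lies lower at B3LYP-D3(BJ)/def2-SVP and at ωB97M-V/def2-TZVP.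

How often such an estimate holds was counted on some computed cases of the class; for further cases it may hold less often.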